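In `Clc1ccc([CH:8]=[N+:7]=[N-:1])cc1` the carbon C8 carries one hydrogen and a para-chlorophenyl ring, and it is bonded to N7, which in turn is bonded to the terminal nitrogen N1. In `FC(F)C[C:5]#[CH:4]` the triple bond C5-C4 ends in C4, which bears a hydrogen, while C5 bears a methylene group leading on to a difluoromethyl end. The step as drawn is `Clc1ccc([CH:8]=[N+:7]=[N-:1])cc1.FC(F)C[C:5]#[CH:4]>>FC(F)C[C:5]1=[CH:4][N:1]=[N:7][C@@H:8]1c1ccc(Cl)cc1`. The step drawn here, read from left to right, is a 1,3-dipolar cycloaddition of a diazo compound to an alkyne. C8-C5 forms and N1-C4 forms, which closes a ring of five atoms in the product. C8-N7 drops to a single bond, and C5-C4 is drawn double in the product. So the aryl ring stands on one end of the new bond C8-C5 and the side chain on the other.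

How high is the saddle point of this step, what reaction energy belongs to it, and how far do these numbers differ from level to level? The saddle point and the minima on both sides were optimised at B3LYP-D3(BJ)/def2-SVP in gas phase, and each further level is a single point on those structures. The level is B3LYP-D3(BJ)/def2-SVP in the gas phase, the energies are given in electronic energy and a barrier is counted from the separated molecules, unless something else is named. For this step the calculation finds a barrier that comes to 10.0 kcal/mol in electronic energy above the separated molecules at B3LYP-D3(BJ)/def2-SVP in the gas phase. Across the whole step there stands a reaction energy of -51.7 kcal/mol in electronic energy between the separate, relaxed molecules of the two sides at B3LYP-D3(BJ)/def2-SVP in the gas phase.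

What happens when the basis set is held and the functional is altered? That single point yields a barrier that comes to 18.5 kcal/mol in electronic energy above the separated molecules at B3LYP/def2-SVP//B3LYP-D3(BJ)/def2-SVP in the gas phase. Beside it stands a reaction energy of -43.7 kcal/mol in electronic energy between the separate, relaxed molecules of the two sides at B3LYP/def2-SVP//B3LYP-D3(BJ)/def2-SVP in the gas phase. In electronic energy in the gas phase, the change from B3LYP-D3(BJ)/def2-SVP to B3LYP/def2-SVP//B3LYP-D3(BJ)/def2-SVP raises the barrier, counted from the separated molecules, by 8.5 kcal/mol.

What does the barrier come to when the basis set alone is exchanged? Here the computed value is a barrier that comes to 14.1 kcal/mol in electronic energy above the separated molecules at B3LYP-D3(BJ)/def2-TZVP//B3LYP-D3(BJ)/def2-SVP in the gas phase. The step as a whole comes out with a reaction energy of -45.2 kcal/mol in electronic energy between the separate, relaxed molecules of the two sides at B3LYP-D3(BJ)/def2-TZVP//B3LYP-D3(BJ)/def2-SVP in the gas phase. In electronic energy in the gas phase, the change from B3LYP-D3(BJ)/def2-SVP to B3LYP-D3(BJ)/def2-TZVP//B3LYP-D3(BJ)/def2-SVP raises the barrier, counted from the separated molecules, by 4.1 kcal/mol.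

One further functional remains, on that same basis set. Its single point returns a barrier that comes to 17.5 kcal/mol in electronic energy above the separated molecules at ωB97X-D/def2-TZVP//B3LYP-D3(BJ)/def2-SVP in the gas phase. With it goes a reaction energy of -52.1 kcal/mol in electronic energy between the separate, relaxed molecules of the two sides at ωB97X-D/def2-TZVP//B3LYP-D3(BJ)/def2-SVP in the gas phase. In electronic energy in the gas phase, the change from B3LYP-D3(BJ)/def2-SVP to ωB97X-D/def2-TZVP//B3LYP-D3(BJ)/def2-SVP raises the barrier, counted from the separated molecules, by 7.5 kcal/mol.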